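`C[O:3][C@@H:5](C)[CH2:6][O:1]O`

A methoxy group on C5 and a hydroperoxy group on the neighbouring C6 sit at the reacting carbons of the step drawn as `C[O:3][C@@H:5](C)[CH2:6][O:1]O>>C[O:3][CH2:6][C@@H:5](C)[O:1]O`. In this step, as in every member of its class, two carbon-oxygen bonds form and two carbon-oxygen bonds break; the members are steps that start from one molecule, all from two public data sets and recomputed here. The class takes in which changing bonds share an atom and leaves out all else in a structure; in size the members go up to 9 non-hydrogen atoms. The reactant `C[O:3][C@@H:5](C)[CH2:6][O:1]O` is one molecule that is both an ether and a hydroperoxide, built on a chain of three carbons. C5 is the middle carbon of that chain and a stereocentre as drawn: it bears a methyl group, one hydrogen and O3, the oxygen that links it to the methyl group of the ether. C6 is the end carbon, a methylene group, and its oxygen O1 carries the terminal hydroxyl of the peroxide unit. The drawing shows neither a ring nor a formal charge, and every bond between its non-hydrogen atoms is single. C5-O3 breaks at the middle carbon and C6-O1 breaks at the end carbon. At the saddle point C5, C6, O1 and O3 form a ring of four atoms. The product `C[O:3][CH2:6][C@@H:5](C)[O:1]O` has two new bonds, C5-O1 and C6-O3: the middle carbon now bears the hydroperoxy group beside its methyl group and hydrogen, and the end carbon bears the methoxy group. Gas phase, electronic energies, barriers from the minimum at the reactant end of the path; the geometries come from B3LYP-D3(BJ)/def2-SVP. At B3LYP-D3(BJ)/def2-SVP this step's barrier is 80.2 kcal/mol, at ωB97M-V/def2-TZVP 83.7 kcal/mol: a move by +3.5 kcal/mol. That move has a median of +3.4 kcal/mol in its class (127 steps computed alike) and runs from +0.9 kcal/mol to +5.3 kcal/mol in eight of ten: this step lies inside that span. With the median of the class added, the barrier at B3LYP-D3(BJ)/def2-SVP met the one at ωB97M-V/def2-TZVP within 2.5 kcal/mol in eight of ten or more of the counted steps; the same sum and allowance serve for a next step computed alike. With nothing added this step's barriers at B3LYP-D3(BJ)/def2-SVP and at ωB97M-V/def2-TZVP lie 3.5 kcal/mol apart; the class's median added gives a sum of 83.6 kcal/mol, 0.1 kcal/mol away: within the allowance. This step is itself among the 127 steps counted.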